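Note to self: start with what hangs on the reacting atoms. In the diazo partner `COC(=O)[C:4](C#N)=[N+:9]=[N-:5]`, C4 carries a methyl ester group and a cyano group, and the chain runs on from C4 through N9 to N5. N9 has the formal plus charge and N5 the formal minus. In the thiocarbonyl partner `CC[C:3](C)=[S:7]`, C3 carries an ethyl group and a methyl group and is double-bonded to S7. Neither C3 nor C4 bears a hydrogen. The whole step as drawn: `COC(=O)[C:4](C#N)=[N+:9]=[N-:5].CC[C:3](C)=[S:7]>>CC[C@:3]1(C)[N:5]=[N:9][C@@:4](C#N)(C(=O)OC)[S:7]1`. As drawn, from left to right, this step is a 1,3-dipolar cycloaddition of a diazo compound to a thiocarbonyl group.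

Now the bonds, one at a time. C4-S7 is a new bond, joining the carbon with the ester and cyano groups to the sulfur. N5-C3 is the other new bond, joining the end nitrogen of the diazo chain to the thiocarbonyl carbon. Those are the two bonds that form. No bond breaks in the drawing: each remaining change is one of order. C4-N9 drops to a single bond. S7-C3 drops to a single bond. N9-N5 is drawn double on both sides of the arrow.

The product `CC[C@:3]1(C)[N:5]=[N:9][C@@:4](C#N)(C(=O)OC)[S:7]1` is a five-membered ring, running C3, N5, N9, C4, S7 and back to C3, and it has no formal charges. C4 now bears the ester group, the cyano group, N9 and S7. C3 now bears the ethyl group, the methyl group, N5 and S7. Each of these two ring carbons is drawn with a defined configuration.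

Both barriers are electronic energies in the gas phase, counted from the separated molecules, on geometries from B3LYP-D3(BJ)/def2-SVP. This step's barrier reads 7.8 kcal/mol at B3LYP-D3(BJ)/def2-SVP and 13.5 kcal/mol at ωB97M-V/def2-TZVP, a move by +5.7 kcal/mol. Its class, 30 steps computed alike, has a median of +4.0 kcal/mol for that change, with eight of ten from +3.2 kcal/mol to +4.8 kcal/mol: this step lies over the upper end of that span. In eight of ten or more of these steps the class's median, added to the barrier at B3LYP-D3(BJ)/def2-SVP, gave the barrier at ωB97M-V/def2-TZVP to within 0.8 kcal/mol: on a next step of the class computed alike allow for that much. On this step itself 7.8 kcal/mol with the median added gives 11.8 kcal/mol, 1.7 kcal/mol from the 13.5 kcal/mol at ωB97M-V/def2-TZVP: outside that allowance; without the median added the miss is 5.7 kcal/mol; this step is itself among the 30 steps counted.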